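`C=C(C(=O)OC)/[CH:5]=[CH:6]\[CH:3]=[CH:9]/[CH3:2]>>C=C(C(=O)OC)[CH2:5]/[CH:6]=[CH:3]\[CH:9]=[CH2:2]`

`C=C(c1ccc(C(F)(F)F)cc1)/[CH:5]=[CH:6]\[CH:3]=[CH:9]/[CH3:2]>>C=C(c1ccc(C(F)(F)F)cc1)[CH2:5]/[CH:6]=[CH:3]\[CH:9]=[CH2:2]`

The pair shown is made of two reactions of a single class: from left to right as drawn, a [1,5]-sigmatropic hydrogen shift each time.

The one change between the two structures stands on an unlabelled carbon: the methoxycarbonyl member carries a methoxycarbonyl group there, and the 4-(trifluoromethyl)phenyl member carries a 4-(trifluoromethyl)phenyl group. On the left-hand side of each reaction stands an open-chain triene. Its main chain has seven carbons: a terminal methylene, the unlabelled carbon with the group, then C5, C6, C3, C9 and a methyl carbon, C2, which holds H2. On the right-hand side stands an isomer of this triene, in which C5 is a saturated carbon and C2 is a terminal methylene carbon. The bond changes are the same for both members. H2-C5 forms, and H2-C2 breaks. C2-C9 rises to a double bond, and C3-C6 rises to a double bond. C9-C3 drops to a single bond, and C6-C5 drops to a single bond. The changed group stands on none of the atoms whose bonds change. It sits next to C5, on the unlabelled carbon joined directly to C5. On the left-hand side, that neighbour C5 is a doubly bonded carbon; on the right-hand side, it is the saturated carbon that carries H2. On both sides, the carbon with the group lies five bonds from C2.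

Neither kind of energy has structures of its own: structures and harmonic frequencies are those of B3LYP-D3(BJ)/def2-SVP; the four reaction energies are computed at B3LYP-D3(BJ)/def2-SVP for the gas phase; two reaction energies within 1.0 kcal/mol of each other are too close to call; otherwise the more negative one is named as the lower; a reaction energy is, for both members, the difference between the reactant and the product, each at its lowest located minimum, left-hand side subtracted from right-hand side; the zero-point-corrected energy of a molecule is its electronic energy together with what its harmonic vibrations hold at absolute zero. The reaction energies in electronic energy are 2.8 kcal/mol (the methoxycarbonyl member) and 4.6 kcal/mol (the 4-(trifluoromethyl)phenyl member), so that the methoxycarbonyl member lies 1.8 kcal/mol lower. In the zero-point-corrected energy the methoxycarbonyl member shows a reaction energy of 3.0 kcal/mol, the 4-(trifluoromethyl)phenyl member one of 4.8 kcal/mol, so that the methoxycarbonyl member lies 1.8 kcal/mol lower. On paper, the 4-(trifluoromethyl)phenyl member's reaction forwards and the methoxycarbonyl member's backwards add up to an exchange, whose energy is the 4-(trifluoromethyl)phenyl member's reaction energy less the methoxycarbonyl member's. As the kind of energy changes, the methoxycarbonyl member's reaction energy shifts by +0.2 kcal/mol, the 4-(trifluoromethyl)phenyl member's by +0.2 kcal/mol; the difference is +1.8 kcal/mol both times: unchanged to the tenth. Within the class (146 counted pairs from 105 reactions), a pair's difference changes by a median of 0.1 kcal/mol, against 0.2 kcal/mol for a reaction energy alone, both as sizes; in eight pairs out of ten the change is 0.2 kcal/mol or less; ranking is possible in electronic energy for 81 pairs: in the zero-point-corrected energy the ranking comes out the same in 74, opposite in none, too close to call in 7; that count includes this pair. Given a further pair from this class, take the difference in the zero-point-corrected energy to be its value in electronic energy: within 0.2 kcal/mol of that value eight times out of ten; the ranking is kept in 74 of 81 ranked pairs; the 0.1 kcal/mol of a difference compares with 0.2 kcal/mol for a reaction energy on its own: at least double; the 0.2 kcal/mol reflects how the differences scatter, not how accurate the harmonic treatment is. In this pair the difference is the same to the tenth at both settings, within the rule's 0.2 kcal/mol; in electronic energy as in the zero-point-corrected energy, the lower reaction energy belongs to the methoxycarbonyl member.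

How often such an estimate holds was counted on some computed cases of the class; for further cases it may hold less often.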